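On seeing `O[C:5]1=[CH:4]N[C:9](O)=[CH:3]C1`, the forecaster thought of two carbon-carbon double bonds in one six-membered ring that would have to add across each other. The drawn structures say what is needed for that. C9 carries a hydroxyl group and is joined to the ring nitrogen and to C3. C5 carries the other hydroxyl group and is joined to C4 and to the methylene carbon. The nitrogen links C9 to C4, and the methylene carbon links C3 to C5. In the labelled reaction `O[C:9]1=[CH:3]C[C:5](O)=[CH:4]N1>>O[C@:9]12N[C@H:4]1[C@@:5]1(O)C[C@@H:3]21` two bonds form. C9-C4 forms across the nitrogen bridge, and C5-C3 forms across the methylene bridge. C9-C3 drops to a single bond, and C5-C4 drops to a single bond. The product `O[C@]12C[C@H]1[C@@]1(O)N[C@@H]21` therefore holds a four-membered carbon ring, with a three-membered ring containing the nitrogen on one side and a three-membered carbon ring on the other.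

The forecaster reasoned that a cage of three small rings would be costly to build, so that the step would be strongly uphill. It reasoned that a same-face addition of two alkenes should have no easy route through a single saddle point. The forecaster argued, mistakenly, that both double bonds are pushed in the same direction by their hydroxyl groups, so that no pairing of opposite ends could polarize the saddle point and bring the barrier down; in fact the hydroxyl groups push electrons towards C3 and C4, so in this respect each forming bond does pair opposite ends. From these two arguments a very high barrier was expected. The forecaster concluded that the saddle point should lie late on the path, and it pictured both forming bonds as already short there. The forecaster thought that the nitrogen attached to C9 and C4 would make that pair reluctant to join. C5-C3 was therefore expected to be the shorter of the two forming bonds at the saddle point, and C9-C4 was expected to be the longer one.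

The geometry of the saddle point comes first. The reacting atoms C9, C4, C5 and C3 form a ring of four atoms, and the optimised structure has a single imaginary frequency of 871i cm-1. Across the nitrogen bridge, the calculation finds a C9-C4 distance of 1.62 Å at the transition state. On this length, the forecast of 2.15 Å for C9-C4 was 0.53 Å too long. The same contact ends as a C9-C4 distance of 1.46 Å at the product end of the path. Across the methylene bridge, the saddle point shows a C5-C3 distance of 2.21 Å at the transition state. The forecast of 2.05 Å for C5-C3 was 0.16 Å too short. This second contact ends as a C5-C3 distance of 1.53 Å at the product end of the path.

How far has each bond come in terms of electrons? A convention is needed for that question: charges are IAO charges and bond orders are Wiberg bond orders in the IAO basis, at B3LYP-D3(BJ)/def2-SVP. By this count, the bond order of C5-C3 at the transition state, 0.25, is smaller than that of C9-C4, 0.66. The two former double bonds appear with a C9-C3 bond order of 1.02 at the transition state and a C5-C4 bond order of 1.11. As a share of the whole change, C9-C4 has covered 68% of the way to its product bond order, whereas C5-C3 has covered 26% of the way to its product bond order. The motion along the imaginary mode can be divided between the two contacts: of the stretching of the two forming bonds in the imaginary mode, C9-C4 makes up 85%. The spread among the changing bonds is condensed into a synchronicity of 0.55 at the transition state, and along the path the bonds change in one stage. The charges on the four reacting carbons can be followed from one end of the path to the saddle point. The calculation has C9 with a charge of 0.30 e at the reactant end of the path and C9 with a charge of 0.40 e at the transition state. Its neighbour appears as C3 with a charge of -0.32 e at the reactant end of the path and C3 with a charge of -0.51 e at the transition state. In the other pair there is C5 with a charge of 0.18 e at the reactant end of the path and C5 with a charge of 0.35 e at the transition state. The fourth carbon is C4 with a charge of -0.15 e at the reactant end of the path and C4 with a charge of -0.22 e at the transition state.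

Where on the path does the saddle point stand? Averaged, the two forming bonds have made 47% of their change in bond order on average. As to its position, the blind forecast that the transition state would be late does not hold: the saddle point is central.

The energies remain, and they too need a convention: unless something else is named, an energy here is an electronic energy at M06-2X/def2-TZVP on geometries from B3LYP-D3(BJ)/def2-SVP in the gas phase, and a barrier is counted from the minimum at the reactant end of the path. For the cage relative to the starting ring, the computed result is a 66.3 kcal/mol reaction energy in electronic energy between the minima at the two ends of the path at M06-2X/def2-TZVP//B3LYP-D3(BJ)/def2-SVP in the gas phase. The climb to the four-atom ring of reacting carbons comes out as a 94.5 kcal/mol barrier in electronic energy above the minimum at the reactant end of the path at M06-2X/def2-TZVP//B3LYP-D3(BJ)/def2-SVP in the gas phase. For this height, the blind forecast of 70.0 kcal/mol for the barrier in electronic energy above the minimum at the reactant end of the path at M06-2X/def2-TZVP//B3LYP-D3(BJ)/def2-SVP in the gas phase was 24.5 kcal/mol too low.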